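`C[C@@H:8]1[O:3][CH:6]=[C:2]1c1cccnc1`

Which bonds between the labelled atoms C2, O3, C6 and C8 have to be made and broken in `C[C@@H:8]1[O:3][CH:6]=[C:2]1c1cccnc1>>C/[CH:8]=[C:2](\c1cccnc1)[CH:6]=[O:3]`? The step drawn here, read from left to right, is a four-electron ring opening of a 2H-oxete. The molecule on the left is a four-membered ring of one oxygen and three carbons, with one carbon-carbon double bond in the ring. The molecule on the right is an open-chain unsaturated aldehyde. The single bond O3-C8 breaks, and no pair of atoms that is unbonded on the left is bonded on the right. O3-C6, a single bond in the ring, rises to a double bond and becomes the aldehyde carbonyl. C2-C8 also rises to a double bond. C6-C2, the ring double bond, drops to a single bond and joins the aldehyde carbon to the new alkene. C8 is a stereocentre on the left, carrying a methyl group and a hydrogen; on the right it is an alkene carbon and the stereocentre is gone. C2 carries a pyridine ring, joined through the carbon meta to the ring nitrogen. C6 carries the hydrogen that becomes the aldehyde hydrogen. Across C2-C8 the methyl group and the pyridine ring stand cis, and the aldehyde group stands trans to the methyl group. In this class one molecule becomes another; the level is B3LYP-D3(BJ)/def2-SVP in the gas phase, for geometries and harmonic frequencies too; for both reaction energies the reactant side's energy is taken off the product side's: a difference between the reactant and the product, each at its lowest located minimum; 298.15 K, every species an ideal gas at 1 atm. This step's reaction energy: -24.5 kcal/mol in electronic energy, -25.5 kcal/mol in free energy; the correction is -1.0 kcal/mol. The entropy term alone comes to -0.7 kcal/mol: as many molecules leave as entered, and what changes is mostly vibration; zero-point energy and thermal enthalpy make up the other -0.3 kcal/mol of the correction. Across all classes, over 14,077 computed steps in which one molecule becomes another (none larger than 26 non-hydrogen atoms), the median of the corrections is 0.0 kcal/mol and four in five fall between -1.7 kcal/mol and +2.8 kcal/mol; without a class to go by, the estimate is the electronic reaction energy itself, give or take 2.8 kcal/mol. Narrowed to this class (319 counted steps) the median correction is -1.3 kcal/mol and four in five fall between -2.0 kcal/mol and -0.7 kcal/mol; this step's own correction lies inside that range. The reaction energy in free energy of a further step of this class is estimated by its electronic reaction energy less 1.3 kcal/mol, the margin being 0.7 kcal/mol, that range's farthest reach from its median; it is the correction's spread that the margin measures: how accurate the reaction energy is at this level is another matter. Here the rule by the count of molecules leaves -24.5 kcal/mol as it stands, and the calculation gives -25.5 kcal/mol: a gap of 1.0 kcal/mol, inside that rule's margin of 2.8 kcal/mol. With the class's median instead, -24.5 kcal/mol less 1.3 kcal/mol makes -25.8 kcal/mol, 0.3 kcal/mol away from the computed -25.5 kcal/mol, inside the class's margin of 0.7 kcal/mol; the nearer estimate is the class's.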